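The forecaster began from one drawing: `C=C/[CH:9]=[N+:7](\C)[CH2-:2].COC[C:8]#[CH:5]>>C=C[C@H:9]1[N:7](C)[CH2:2][CH:5]=[C:8]1COC`. The forecaster thought of the unsubstituted terminal carbon C2, with its negative charge, as a strong nucleophile. The step drawn here, read from left to right, is a 1,3-dipolar cycloaddition of an azomethine ylide to an alkyne. Partner A is `C=C/[CH:9]=[N+:7](/[CH2-:2])C`, which bears C2, N7 and C9, and partner B is `[CH:5]#[C:8]COC`, which bears C5 and C8. The drawn product has a five-membered ring through C2, N7, C9, C8 and C5, and C2-C5 and C9-C8 are the two bonds that must form.

What has to be known before anything can be said about a barrier? The forecaster reasoned that the methyl group on N7 would raise the filled orbital of the dipole. It assumed that azomethine ylides would be among the most reactive dipoles. It judged partner B only weakly activated, since the methoxymethyl group on C8 should be close to neutral electronically. That weak activation was expected to keep the barrier up. The vinyl group on C9 was expected to stabilise the reactant slightly and add a little more.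

Which of the two forming bonds should be the shorter at the saddle point? The forecaster expected C2-C5 to be the shorter one, with C5 the more accessible and more electrophilic end of the alkyne. It expected C9-C8 to stay noticeably longer between its two substituted atoms. And how should the transition state look? The forecaster judged both partners reactive and the step strongly exothermic, so the transition state should be early, with both forming bonds still long.

Is there a single saddle point joining the two ends? The optimised structure has a single imaginary frequency of 281i cm-1, and along the path the bonds change in one stage.

How far apart do the reacting carbons stand there? The calculation has a C2-C5 distance of 2.37 Å at the transition state. The forecast of 2.25 Å for C2-C5 came out 0.12 Å too short, which counts as a hit. The other pair stands at a C9-C8 distance of 2.62 Å. The forecast of 2.55 Å for C9-C8 came out 0.07 Å too short, which counts as a hit. What distances mark the finished bonds? The finished ring has a C2-C5 distance of 1.50 Å at the product end of the path and a C9-C8 distance of 1.52 Å.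

Does a distance say how much bond there is? A second measure has to be brought in. The bond orders are of Wiberg's kind, in the IAO basis and the charges are IAO charges, at B3LYP-D3(BJ)/def2-SVP. The saddle point carries C2-C5 with a bond order of 0.24 at the transition state and C9-C8 with a bond order of 0.16. Among the bonds already present stand C8-C5 with a bond order of 2.62, C9-N7 with a bond order of 1.29 and N7-C2 with a bond order of 1.33. How far have the forming bonds come? C2-C5 has covered 21% of the way to its product bond order, and C9-C8 has covered 14% of the way to its product bond order. On average the two forming bonds stand at 18% of their change in bond order, with a synchronicity of 0.79 at the transition state. The blind forecast that the transition state would be early holds: this is an early transition state.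

Where has charge gone by this point? Partner A has given up 0.12 e of charge at the transition state, and partner B has taken up 0.12 e of charge at the transition state. Which pair of frontier orbitals stands closer in energy? The gap from the HOMO of partner B to the LUMO of partner A at B3LYP-D3(BJ)/def2-SVP, 6.5 eV, is larger than the gap from the HOMO of partner A to the LUMO of partner B at B3LYP-D3(BJ)/def2-SVP, 4.7 eV.

That leaves the energy, and its terms have to be fixed first: unless the sentence names something else, read every energy as electronic energy at ωB97M-V/def2-TZVP on geometries from B3LYP-D3(BJ)/def2-SVP in the gas phase and every barrier as measured from the complex of the two partners. What does it cost to bend the partners into place? The electronic distortion energy of partner A at B3LYP-D3(BJ)/def2-SVP in the gas phase, 4.5 kcal/mol, is smaller than that of partner B, 5.6 kcal/mol. Opposite that cost stands an electronic interaction energy of -13.7 kcal/mol between the two distorted partners at the transition state at B3LYP-D3(BJ)/def2-SVP in the gas phase. The whole step comes with a -77.0 kcal/mol reaction energy at ωB97M-V/def2-TZVP//B3LYP-D3(BJ)/def2-SVP in the gas phase, in electronic energy, between the minima at the two ends of the path. How high is the climb itself? The calculation gives a 4.1 kcal/mol barrier at ωB97M-V/def2-TZVP//B3LYP-D3(BJ)/def2-SVP in the gas phase, in electronic energy, above the complex of the two partners. The blind forecast of 13.0 kcal/mol for the barrier in electronic energy above the complex of the two partners at ωB97M-V/def2-TZVP//B3LYP-D3(BJ)/def2-SVP in the gas phase came out 8.9 kcal/mol too high.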